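Bonds to make, in `COC(=O)[c:8]1[n:3][n:7][cH:4][n:1][n:10]1.CC(C)[C:6]#[CH:11]>>COC(=O)[C@@:8]12[N:3]=[N:7][C@@H:4]([N:1]=[N:10]1)[CH:11]=[C:6]2C(C)C`: C8-C6 and C4-C11. Bonds to break: none as drawn; the six ring atoms stay connected. As drawn, from left to right, this step is a Diels-Alder reaction of an azine with an alkyne.

What else changes, as drawn, is bond type. The azine `COC(=O)[c:8]1[n:3][n:7][cH:4][n:1][n:10]1` is a six-membered ring with four nitrogens and two carbons. Going round it: C8, N3, N7, C4, N1, N10. C8 carries the ester group and C4 carries a hydrogen. These two carbons stand opposite each other, with N3-N7 on one side and N10-N1 on the other. The alkyne `[CH:11]#[C:6]C(C)C` has the isopropyl group on C6 and a hydrogen on C11, the terminal carbon. So the drawing pairs the ester-bearing C8 with the isopropyl-bearing C6, and C4 with the terminal C11. In the product `COC(=O)[C@:8]12[N:3]=[N:7][C@H:4]([CH:11]=[C:6]1C(C)C)[N:1]=[N:10]2`, C8 and C4 are bridgeheads joined by three bridges: N3-N7, N10-N1 and C6-C11. C8 now has four neighbours: the ester carbon, N3, N10 and C6. C4 has its hydrogen, N7, N1 and C11. In the drawing, C8-N3, C8-N10, N7-C4 and N1-C4 drop to single bonds, N3-N7 and N10-N1 rise to double bonds, and C6-C11 goes from triple to double.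

Conventions for these notes: unless something else is named, barriers are counted from the complex of the two partners and given in electronic energy, in the gas phase, at B3LYP-D3(BJ)/def2-SVP. Also, bond orders are Wiberg bond orders in the IAO basis and charges are IAO charges.

Look at C8 and C6, and at C4 and C11, the pairs that end up bonded. In the calculation, 1% into the stretch of the path in which the bonds change, the electronic energy at B3LYP-D3(BJ)/def2-SVP in the gas phase stands at 8.5 kcal/mol above the complex of the two partners; C8-C6 is 2.79 Å long (bond order 0.04), C4-C11 is 2.53 Å long (0.07).

Where does the transition state lie? The transition state is reached at 38% of the stretch of the path in which the bonds change. The calculation has a barrier that comes to 17.2 kcal/mol above the complex of the two partners, in electronic energy at B3LYP-D3(BJ)/def2-SVP in the gas phase. Beside it stands a barrier that comes to 20.7 kcal/mol above the complex of the two partners, in electronic energy at ωB97M-V/def2-TZVP//B3LYP-D3(BJ)/def2-SVP in the gas phase.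

How far have C8-C6 and C4-C11 got there by bond order? The two forming bonds have made 30% of their change in bond order at the transition state, on average: by that measure (under 40% early, over 60% late) it is early; where it lies on the way, in per cent of the stretch, is another measure.

Which of C8-C6 and C4-C11 has come further at that point? At the transition state, C8-C6 is less advanced than C4-C11.

And along the whole path, do C8-C6 and C4-C11 change together or one after the other? Along the path C8-C6 lags behind C4-C11. Bond by bond, C4-C11 reaches half of its change at 44% of the stretch of the path in which the bonds change, and C8-C6 reaches half of its change at 63% of that stretch. Along the path the bonds change in one stage.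

Back to the same pairs, C8 with C6 and C4 with C11. 97% into the stretch of the path in which the bonds change, the electronic energy at B3LYP-D3(BJ)/def2-SVP in the gas phase stands at 24.5 kcal/mol below the complex of the two partners; C8-C6 is 1.65 Å long (bond order 0.91), C4-C11 is 1.52 Å long (1.00). From the point at 97% of that stretch the energy has 10.1 kcal/mol yet to fall to the minimum at the product end of the path. The computed step has a reaction energy that comes to -34.6 kcal/mol between the minima at the two ends of the path, in electronic energy at B3LYP-D3(BJ)/def2-SVP in the gas phase.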